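A: First sight: `CS[C:2](=[S:6])[O:8][C@H:4](CCC1CC1)[CH3:1]>>CS[C:2]([SH:6])=[O:8].C1CC1CC[CH:4]=[CH2:1]`. The forecaster thought at once of one molecule coming apart through a cyclic arrangement.

B: What does the drawing make of it?

A: As drawn, from left to right, this step is a Chugaev elimination.

B: Read the structures for me. Which atoms take part?

A: C2 carries the methylthio group, a double bond to S6 and a single bond to O8. O8 joins C2 to C4, a secondary carbon that bears the chain ending in a cyclopropyl ring. C4 also bears the methyl carbon C1, and H1 is one of the three hydrogens on C1. H1-S6 forms, H1-C1 breaks and C4-O8 breaks. C1-C4 rises to a double bond, O8-C2 rises to a double bond, and C2-S6 drops to a single bond. At the transition state the reacting atoms form a ring of six atoms.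

B: What did the forecaster make of that for the barrier?

A: The forecaster reasoned that S6 would act as the internal base and reach over to H1. It thought a hydrogen on a methyl group would be the least favourable one to remove. It thought a monosubstituted alkene would also count against this path. It expected the barrier to lie on the higher side for eliminations of this kind.

B: And the geometry?

A: The forecaster expected carbon-oxygen cleavage to lead. It pictured C4-O8 as largely broken at the transition state, and it pictured H1-C1 as only moderately extended. The forecaster reasoned that this mix would make the transition state central.

B: Now the calculation. Is there a saddle point on this path?

A: The calculation locates one, with a single imaginary frequency of 431i cm-1.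

B: What has happened to the hydrogen there?

A: The optimised reactant has an H1-C1 distance of 1.10 Å at the reactant end of the path, and the saddle point has an H1-C1 distance of 1.25 Å at the transition state. The forecast of 1.40 Å for H1-C1 was 0.15 Å too long.

B: And the carbon-oxygen bond?

A: The two structures have a C4-O8 distance of 1.46 Å at the reactant end of the path and a C4-O8 distance of 2.18 Å at the transition state. The forecast of 2.05 Å for C4-O8 was 0.13 Å too short, which counts as a hit.

B: Where does the sulfur stand?

A: The saddle point has an H1-S6 distance of 1.81 Å, and the path ends with an H1-S6 distance of 1.35 Å at the product end of the path.

B: How far has each bond come?

A: The charges are IAO charges and the bond orders are of Wiberg's kind, in the IAO basis, at B3LYP-D3(BJ)/def2-SVP. On the hydrogen, H1-S6 has covered 34% of the way to its product bond order at the transition state, and H1-C1 has covered 39% of the way to its product bond order. For the bond to oxygen, C4-O8 has covered 74% of the way to its product bond order. On average the three forming and breaking bonds stand at 49% of their change in bond order, and the computed structure has a synchronicity of 0.75 at the transition state. As to its place on the path, the blind forecast that the transition state would be central holds: this is a central transition state.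

B: Is there a sequence in the bond changes?

A: Along the path the bonds change in one stage. Within that stage, along the path C4-O8 changes before H1-C1, and along the path C4-O8 changes before H1-S6.

B: What do the bond orders around the ring look like?

A: The saddle point shows C1-C4 with a bond order of 1.35 at the transition state, O8-C2 with a bond order of 1.56 and C2-S6 with a bond order of 1.26. For the two breaking bonds, the bond order of H1-C1 at the transition state, 0.58, is larger than that of C4-O8, 0.23.

B: Which bonds carry the motion over the saddle point?

A: H1-S6 makes up 53% of the stretching of the three forming and breaking bonds in the imaginary mode, H1-C1 makes up 33% of the stretching of the three forming and breaking bonds in the imaginary mode, and C4-O8 makes up 14% of the stretching of the three forming and breaking bonds in the imaginary mode.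

B: And the charge on the oxygen that leaves C4?

A: The oxygen carries a charge of -0.30 e on O8 at the reactant end of the path and a charge of -0.44 e on O8 at the transition state.

B: That leaves the energy. How high is the climb?

A: Here the level is ωB97M-V/def2-TZVP//B3LYP-D3(BJ)/def2-SVP in the gas phase, energies are told in electronic energy with zero-point energy and a barrier is measured from the minimum at the reactant end of the path, save where something else is named. The step carries a 6.4 kcal/mol reaction energy at ωB97M-V/def2-TZVP//B3LYP-D3(BJ)/def2-SVP in the gas phase, in electronic energy with zero-point energy, between the minima at the two ends of the path. The climb comes out as a 34.2 kcal/mol barrier at ωB97M-V/def2-TZVP//B3LYP-D3(BJ)/def2-SVP in the gas phase, in electronic energy with zero-point energy, above the minimum at the reactant end of the path. The blind forecast of 36.0 kcal/mol for the barrier in electronic energy with zero-point energy above the minimum at the reactant end of the path at ωB97M-V/def2-TZVP//B3LYP-D3(BJ)/def2-SVP in the gas phase was 1.8 kcal/mol too high, which counts as a hit.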